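Two bonds have to be made in `C[c:9]1[n:6][n:7][cH:10][n:5][n:2]1.CO/[CH:11]=[CH:3]/[N+](=O)[O-]>>CO[C@H:11]1[C@H:10]2[N:7]=[N:6][C@:9](C)([N:2]=[N:5]2)[C@@H:3]1[N+](=O)[O-]`: C9-C3 and C10-C11. As drawn, from left to right, this step is a Diels-Alder reaction of an azine with an alkene or allene. The azine is a six-membered ring of four nitrogen atoms and two carbon atoms, with C9 and C10 opposite each other across the ring. The alkene is a two-carbon unit carrying one hydrogen atom on each of C3 and C11, with its two substituents drawn trans across the double bond. C9-C3 joins the ring carbon bearing the methyl group to the alkene carbon bearing the nitro group. C10-C11 joins the ring carbon bearing a hydrogen atom to the alkene carbon bearing the methoxy group. No pair of bonded atoms comes fully apart; what disappears is multiple-bond character. C3-C11 drops to a single bond. C9-N2, C9-N6, N5-C10 and N7-C10 each drop to a single bond, and N2-N5 and N6-N7 each rise to a double bond. The product side is one molecule, in which C9 and C10 are bridgeheads linked by three bridges of two atoms each: N2 with N5, N6 with N7, and C3 with C11. It is drawn as one stereoisomer, with stereocentres at C3, C9, C10 and C11. In this class two molecules become one; both reaction energies are taken between the separate, relaxed molecules of the two sides, the reactant side's energy being taken off the product side's; a single level serves throughout, B3LYP-D3(BJ)/def2-SVP in the gas phase, for geometries and harmonic frequencies too. This step's reaction energy is -11.2 kcal/mol in electronic energy and -8.0 kcal/mol with zero-point energy: a correction of +3.2 kcal/mol. Zero-point energy is what vibrations hold even at absolute zero; two molecules end as one, so free motion has turned into further vibrations, and the product side holds more zero-point energy. For the 22,029 computed steps of whatever class in which two molecules become one, the largest with 28 non-hydrogen atoms, the corrections centre on a median of +4.5 kcal/mol, with four in five between +3.4 kcal/mol and +5.6 kcal/mol; a step of an unknown class can go by this: add 4.5 kcal/mol to its electronic reaction energy, give or take 1.1 kcal/mol. That margin comes from the classes counted, most of them cycloadditions, and holds less often outside them. Among 586 counted steps of this class the median correction is +4.1 kcal/mol; +3.6 kcal/mol to +4.6 kcal/mol holds four in five; the step told here stands under that range. For a further step of the class: add 4.1 kcal/mol to its electronic reaction energy to obtain the one with zero-point energy; margin 0.5 kcal/mol, that range's farthest reach from its median; neither margin says how accurate a reaction energy is at this level: each measures the spread of the correction. On this step, by the count of molecules alone, -11.2 kcal/mol plus 4.5 kcal/mol gives -6.7 kcal/mol, 1.3 kcal/mol from the computed -8.0 kcal/mol: outside the count's margin of 1.1 kcal/mol. By the class's rule the estimate is -11.2 kcal/mol plus 4.1 kcal/mol, or -7.1 kcal/mol: a gap of 0.9 kcal/mol to the computed -8.0 kcal/mol, outside that rule's margin of 0.5 kcal/mol; the nearer estimate is the class's.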